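`[Pd:4]<-1([Br:5])([c:1]2cccc(c2NNC(=O)c2ccc(cc2)CC)Br)(<-[CH2:2]=[CH:3]1C(OC)=O)<-[C:6]1N(C=CN1c1c(C)cccc1C)c1c(C)cccc1C`

Next to Pd4 sit an aryl ring, bonded through C1, and an alkene carrying a methyl ester, held side-on through C2 and C3. The step reads as follows: `[Pd:4]<-1([Br:5])([c:1]2cccc(c2NNC(=O)c2ccc(cc2)CC)Br)(<-[CH2:2]=[CH:3]1C(OC)=O)<-[C:6]1N(C=CN1c1c(C)cccc1C)c1c(C)cccc1C>>[Pd:4]1<-2(<-[cH]3ccc(c(NNC(c4ccc(cc4)CC)=O)[c:1]32[CH2:2][C@@H:3]1C(=O)OC)Br)(<-[C:6]1N(c2c(C)cccc2C)C=CN1c1c(cccc1C)C)[Br:5]`

At the start Pd4 carries a dixylyl imidazolylidene carbene and bromide. In the aryl ring, the atom beside C1 carries a nitrogen-nitrogen chain ending in an ethylbenzoyl group, and the next ring atom along carries bromine. C2 is the methylene end of the alkene, and C3 is the end bearing the ester. What happens here is the shift of an aryl carbon from palladium to a bound alkene. In the end form of the drawing, C2 links C1 to C3, C3 is bonded to Pd4 and to the ester, and C3 is drawn with a defined configuration. Energies and coordinates were computed with a neural network potential, OrbMol v2. In the drawing C1-C2 forms while Pd4-C2 breaks, Pd4-C1 loosens and C3-C2 drops from a double to a single bond.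

The drawing leaves several matters open. How does the alkene lie on the metal before the aryl carbon moves? Which ligands lie opposite each other on Pd4? Where does the aryl ring sit once C1 has bonded to C2? Does C2 let go of Pd4 before the saddle point or after it? What does the crossing cost, and where does the step finish relative to its start?

At the start the alkene already lies in the plane of the other ligands, and the cost of turning it from an upright form is not counted. On Pd4, C1 lies opposite Br5 at the start and C3 opposite C6 at the end, and no rearranged form was computed. The ring that moved stays on Pd4 at the end, side-on through C1 and its neighbour.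

That settles the arrangement around the metal, and the shape along the path comes next. Read in turn, the bonds at the heart of the change come first. C1-C2 is 2.64 Å at the start, 1.95 Å at the transition state and 1.52 Å at the end. At the start Pd4-C1 is 2.02 Å, at the saddle point 2.11 Å. Pd4-C2 is 2.39 Å at the start, 2.41 Å at the saddle point and 2.72 Å at the end. The link within the alkene and the bond from the metal to the ester-bearing carbon follow. C3-C2 is 1.35 Å at the start, 1.42 Å in the transition structure and 1.53 Å at the end. Pd4-C3 is 2.12 Å at the saddle point and 2.06 Å at the end. Last come the carbene and the bromide. Pd4-C6 measures 2.06 Å in the transition structure, against 2.02 Å at the start and 2.14 Å at the end. At the saddle point Pd4-Br5 stands at 2.49 Å; it is 2.55 Å at the start and 2.45 Å at the end.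

OrbMol v2 was fitted to ωB97M-V/def2-TZVPD, and a small network trained at that level on like steps corrected the electronic energies. The energies answer the last question. Gas-phase electronic energy is meant, measured from the starting form. The path crosses an activation barrier of 11.7 kcal/mol. The path was followed from one initial conformer. The step ends 4.0 kcal/mol below its start, leaving an activation barrier of 15.7 kcal/mol for the way back. The earlier and later steps of the cycle were not computed.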